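Question: in the reaction `CC(C)C[C:8]1=[CH:4][CH2:3]C[CH2:1]1>>CC(C)C[C:8]1=[CH:1]C[CH:3]=[CH:4]1.[H][H]`, where on the path does the transition state lie, and do the two carbon-hydrogen bonds that break change together or one after the other?

Answer: The bonds that have to be made and broken are these. H3-H1 forms, and it is the one new bond of the step. H3-C3 and C1-H1 break. Three ring bonds change their order as well: C3-C4 rises to a double bond, C8-C1 rises to a double bond, and C4-C8 drops to a single bond. The step drawn here, read from left to right, is a loss of dihydrogen from a five-membered ring (a 1,4-elimination across the ring).

The structures show what this asks of the molecule. The reactant `CC(C)C[C:8]1=[CH:4][CH2:3]C[CH2:1]1` is a five-membered ring with one double bond, between C8 and C4. C8 carries a branched side chain of four carbons. H3 stands on C3 and H1 stands on C1. C3 is bonded to C4, C1 is bonded to C8, and the one ring methylene without a label links C3 to C1. The two hydrogens that leave therefore stand on two ring carbons that have this methylene between them.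

In the product `CC(C)C[C:8]1=[CH:1]C[CH:3]=[CH:4]1` the same five ring atoms carry two double bonds, one between C3 and C4 and one between C8 and C1. The unlabelled methylene still links C1 to C3, and the side chain remains on C8. The two hydrogens appear as `[H][H]`, bonded to each other and to nothing else.

Three things are open. How high is the saddle point on the way from one structure to the other? Where in the stretch of bond change does it lie? And how do H3-C3 and C1-H1 relate to each other on the path: do they change together, or does one run ahead of the other?

What follows is electronic energy at B3LYP-D3(BJ)/def2-SVP in the gas phase wherever nothing else is named, with each barrier counted from the minimum at the reactant end of the path. By bond order is meant the Wiberg bond order in the IAO basis, by charge the IAO charge.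

The place to look is the saddle point, and there the three bonds around the two hydrogens: H3-H1, H3-C3 and C1-H1. The transition state lies at 41% of the stretch of the path in which the bonds change, and judged by how far the bond changes have come, the transition state is central. In the calculation, 41% into the stretch of the path in which the bonds change, the electronic energy at B3LYP-D3(BJ)/def2-SVP in the gas phase stands at 61.1 kcal/mol above the minimum at the reactant end of the path; H3-H1 is 0.99 Å long (bond order 0.49), H3-C3 is 1.58 Å long (0.39), C1-H1 is 1.58 Å long (0.39).

The climb to this saddle point comes to a barrier of 61.1 kcal/mol in electronic energy above the minimum at the reactant end of the path at B3LYP-D3(BJ)/def2-SVP in the gas phase. Beside it, the calculation places a barrier of 64.8 kcal/mol in electronic energy above the minimum at the reactant end of the path at ωB97M-V/def2-TZVP//B3LYP-D3(BJ)/def2-SVP in the gas phase.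

Now the two breaking bonds, set against each other. At the transition state, H3-C3 and C1-H1 are about equally far along. How do the two compare over the path as a whole? Along the path H3-C3 and C1-H1 change together, and the path has a single stage. H3-C3 is half changed at 36% of the stretch of the path in which the bonds change, and C1-H1 is half changed at 37% of that stretch.

The place to look next lies beyond the saddle point: the distance from H3 to H1, and the distances from these two hydrogens to C3 and C1. On the computed path, 96% into the stretch of the path in which the bonds change, the electronic energy at B3LYP-D3(BJ)/def2-SVP in the gas phase stands at 44.1 kcal/mol above the minimum at the reactant end of the path; H3-H1 is 0.77 Å long (bond order 0.92), H3-C3 is 2.16 Å long (0.05), C1-H1 is 2.14 Å long (0.05). The point at 96% of that stretch is not the path's end: its energy stands 12.1 kcal/mol above the minimum at the product end of the path. The step has a reaction energy in electronic energy between the minima at the two ends of the path at B3LYP-D3(BJ)/def2-SVP in the gas phase that comes to 32.0 kcal/mol.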